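Ring to keep in mind: six reacting atoms at the saddle point, and they come from this reaction: `CS/[CH:7]=[CH:5]/[CH:8]=[CH2:4].C1CC([CH:3]=[O:1])C1>>CS[C@H:7]1[CH:5]=[CH:8][CH2:4][C@@H:3](C2CCC2)[O:1]1`. Going round: C4, C8, C5, C7, O1, C3. The first four belong to `[CH2:4]=[CH:8]/[CH:5]=[CH:7]/SC`, and the last two are the carbonyl atoms of `[O:1]=[CH:3]C1CCC1`. C7 carries the methylthio group and C3 carries the cyclobutyl group.

As drawn, from left to right, this step is a hetero-Diels-Alder reaction of a diene with a heterodienophile.

Bonds, as drawn: two bonds form, C4-C3 and C7-O1. C8-C5 rises to a double bond. C4-C8 and C5-C7 each drop to a single bond, and C3-O1 drops to a single bond as well. The product `CS[C@H:7]1[CH:5]=[CH:8][CH2:4][C@@H:3](C2CCC2)[O:1]1` is a six-membered ring with O1 between C7 and C3, and its one ring double bond lies between C5 and C8. The transition state is endo, with the cyclobutyl group as the reference group.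

Note on the levels: the saddle point and the minima on both sides were optimised at B3LYP-D3(BJ)/def2-SVP. The levels M06-2X/6-31G(d) and M06-2X/def2-TZVP are single points on those structures. So what barrier does the optimisation level give? What do the two single points give? And how far does each lie from the first?

The setting, unless another is named: electronic energy, B3LYP-D3(BJ)/def2-SVP, the gas phase, with a barrier measured from the separated molecules.

For the climb to the saddle point, the calculation gives a 15.2 kcal/mol barrier in electronic energy above the separated molecules at B3LYP-D3(BJ)/def2-SVP in the gas phase. The first single point yields a 17.6 kcal/mol barrier in electronic energy above the separated molecules at M06-2X/6-31G(d)//B3LYP-D3(BJ)/def2-SVP in the gas phase. The second single point yields a 20.9 kcal/mol barrier in electronic energy above the separated molecules at M06-2X/def2-TZVP//B3LYP-D3(BJ)/def2-SVP in the gas phase.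

Now the far end of the path, the ring product against the two starting molecules. Here the optimisation level has a -27.9 kcal/mol reaction energy in electronic energy between the separate, relaxed molecules of the two sides at B3LYP-D3(BJ)/def2-SVP in the gas phase. Next comes a -34.2 kcal/mol reaction energy in electronic energy between the separate, relaxed molecules of the two sides at M06-2X/6-31G(d)//B3LYP-D3(BJ)/def2-SVP in the gas phase. The third entry for my notes is a -27.6 kcal/mol reaction energy in electronic energy between the separate, relaxed molecules of the two sides at M06-2X/def2-TZVP//B3LYP-D3(BJ)/def2-SVP in the gas phase.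

Back to the saddle point for the shifts, in the same order of levels. With B3LYP-D3(BJ)/def2-SVP as the reference, M06-2X/6-31G(d)//B3LYP-D3(BJ)/def2-SVP gives a barrier, counted from the separated molecules, that is 2.4 kcal/mol higher, in electronic energy in the gas phase. Then, with B3LYP-D3(BJ)/def2-SVP as the reference, M06-2X/def2-TZVP//B3LYP-D3(BJ)/def2-SVP gives a barrier, counted from the separated molecules, that is 5.7 kcal/mol higher, in electronic energy in the gas phase.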